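`O=[C:11]1[C@@H:1]2[C:2](c3ccccc3)=[CH:4][C@H:5]([O:6]1)[CH:7]=[C:3]2Cl`

Two bonds have to break, C1-C11 and C5-O6, and no atoms that stand apart on the left are joined on the right, in the reaction `O=[C:11]1[C@@H:1]2[C:2](c3ccccc3)=[CH:4][C@H:5]([O:6]1)[CH:7]=[C:3]2Cl>>O=[C:11]=[O:6].Cl[c:3]1[cH:1][c:2](-c2ccccc2)[cH:4][cH:5][cH:7]1`. As drawn, from left to right, this step is a retro-Diels-Alder loss of carbon dioxide from the bicyclic adduct of a 2-pyrone and an alkyne. The reactant, `O=[C:11]1[O:6][C@@H:5]2[CH:7]=[C:3](Cl)[C@H:1]1[C:2](c1ccccc1)=[CH:4]2`, is a bicyclic lactone: a six-membered carbon ring with a two-atom ester bridge spanning two opposite ring atoms. C1 and C5 are those two bridgehead atoms, and each carries one hydrogen. The bridge runs from C1 through the carbonyl carbon C11 to the ring oxygen O6, which is bonded to C5. The carbon ring has two drawn double bonds: C2-C4, with the phenyl group on C2 and a hydrogen on C4, and C3-C7, with the chlorine on C3 and a hydrogen on C7. The product side holds two molecules. One is `O=[C:11]=[O:6]`, carbon dioxide, built from C11, O6 and the carbonyl oxygen. O6-C11, a single bond in the lactone, rises to a double bond. The other is `Cl[c:3]1[cH:7][cH:5][cH:4][c:2](-c2ccccc2)[cH:1]1`, a biphenyl bearing one chlorine, and its benzene ring is made of the six carbons of the reactant's carbon ring. The chlorine and the phenyl group stand meta to each other on that ring. C1-C2, C1-C3, C4-C5 and C5-C7, drawn single in the reactant, gain double-bond character as bonds of the benzene ring. C2-C4 and C3-C7, drawn double in the reactant, become bonds of the same ring. Both reaction energies are differences between the separate, relaxed molecules of the two sides, product side less reactant side; in this class one molecule becomes two; the geometries, the harmonic frequencies and the energies all come from one level, B3LYP-D3(BJ)/def2-SVP in the gas phase; 298.15 K, every species an ideal gas at 1 atm. A correction of -13.5 kcal/mol leads from this step's reaction energy of -47.2 kcal/mol in electronic energy to -60.7 kcal/mol in free energy. -12.2 kcal/mol is the entropy term by itself: splitting one molecule into two trades vibration for translation and rotation; the rest of the correction, -1.3 kcal/mol, is zero-point energy and thermal enthalpy. Leaving the class aside and counting all 8,144 computed steps in which one molecule becomes two, none larger than 24 non-hydrogen atoms, the corrections have their median at -15.1 kcal/mol; -17.1 kcal/mol to -13.3 kcal/mol holds four in five; so a step of no known class is estimated by its electronic reaction energy less 15.1 kcal/mol, with 2.0 kcal/mol as the margin. That margin comes from the steps counted, most of which lose a small molecule, and does not hold for every class: many steps that split a molecule take off about 18 kcal/mol. -13.5 kcal/mol is the median correction of 367 counted steps of this one class; four in five of them lie from -14.4 kcal/mol to -12.9 kcal/mol; this step lies inside that range. Knowing the class sharpens the estimate: take 13.5 kcal/mol off the electronic reaction energy of a further step to reach the one in free energy, margin 0.9 kcal/mol, as far as that range reaches from the median; a margin here is on the correction alone, not on the reaction energy's own accuracy. For this step the coarser estimate is -62.3 kcal/mol, the computed value -60.7 kcal/mol: 1.6 kcal/mol away, inside the coarser rule's margin of 2.0 kcal/mol. With the class's median, -47.2 kcal/mol less 13.5 kcal/mol, the estimate for this step, -60.7 kcal/mol, meets the computed value to the tenth; the nearer estimate is the class's.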